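`CO[C@H:9]1[CH2:2][C:4](C(F)(F)F)=[N:7]1>>CO/[CH:9]=[N:7]/[C:4](C(F)(F)F)=[CH2:2]`

`CCC(=O)[C@H:9]1[CH2:2][C:4](C(F)(F)F)=[N:7]1>>CCC(=O)/[CH:9]=[N:7]/[C:4](C(F)(F)F)=[CH2:2]`

Read from left to right, both reactions drawn here are of one class: each is a four-electron ring opening of a 1-azetine.

One change separates the two structures: the group on C9. The methoxy member has a methoxy group there, bonded through its oxygen; the propanoyl member has a propanoyl group, bonded through its carbonyl carbon, with the ethyl end beyond that. Everything else is shared. Each reactant is a four-membered ring of three carbons and one nitrogen. Going round the ring: C9 carries the varied group and one hydrogen and is bonded to N7 and to the methylene carbon C2; C2 is bonded to C4; C4 carries a trifluoromethyl group and is double-bonded to N7. The drawn change is the same for both members. C2-C9 is the one bond that breaks, which opens the ring, and no new connection forms. C2-C4 rises to a double bond, N7-C9 rises to a double bond, and C4-N7 drops to a single bond. The varied group sits directly on a reacting atom: C9 is an end of the breaking bond and an end of N7-C9. Each product is an open chain running C2, C4, N7, C9, with a methylene end at C2, the trifluoromethyl group on C4 and the varied group on C9.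

The zero of both barriers is the reactant at its lowest located minimum; gaps of 1.0 kcal/mol or less are left uncalled; one set of geometries, from B3LYP-D3(BJ)/def2-SVP, serves both levels; electronic energy and the gas phase apply to every barrier here.

For the methoxy member the barrier at B3LYP-D3(BJ)/def2-SVP is 21.5 kcal/mol, for the propanoyl member it is 31.7 kcal/mol: the two lie 10.2 kcal/mol apart, and the methoxy member has the lower barrier.

At B3LYP-D3(BJ)/def2-TZVP one finds a barrier of 21.2 kcal/mol for the methoxy member and of 30.6 kcal/mol for the propanoyl member; the gap is 9.4 kcal/mol, and the lower barrier is the methoxy member's.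

The methoxy member's barrier moves by -0.3 kcal/mol from B3LYP-D3(BJ)/def2-SVP to B3LYP-D3(BJ)/def2-TZVP, the propanoyl member's by -1.1 kcal/mol: the gap (the propanoyl member's barrier less the methoxy member's) goes from +10.2 kcal/mol to +9.4 kcal/mol and so moves by 0.8 kcal/mol.

Across 399 counted pairs of 336 reactions in this class, a single barrier moves by a median of 1.3 kcal/mol, the gap of a pair by a median of 0.3 kcal/mol, signs left aside; eight of ten gaps stay within 1.0 kcal/mol; among the 266 pairs with a called gap at B3LYP-D3(BJ)/def2-SVP the order is the same at B3LYP-D3(BJ)/def2-TZVP for 243, the other way round for none and too close to call for 23; this pair is one of those counted.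

Where a further pair of the class comes in, the gap at B3LYP-D3(BJ)/def2-TZVP is estimated as the gap at B3LYP-D3(BJ)/def2-SVP, plus or minus 1.0 kcal/mol in eight cases of ten; a single barrier is another matter: its median move, 1.3 kcal/mol, is at least twice the gap's, 0.3 kcal/mol; none of these numbers says how accurate either level is.

This pair's gap moves by 0.8 kcal/mol, within the allowance of 1.0 kcal/mol; the pair's order holds: the methoxy member has the lower barrier at B3LYP-D3(BJ)/def2-SVP and at B3LYP-D3(BJ)/def2-TZVP.

How often such an estimate holds was counted on some computed cases of the class; for further cases it may hold less often.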